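What changes, atom by atom, in `COC(=O)C[N:5]=[N+:3]=[N-:1].CC(=O)O[CH:8]=[CH2:2]>>COC(=O)C[N:5]1[N:3]=[N:1][CH2:2][C@@H:8]1OC(C)=O`?

Start with the groups at the reacting atoms. In the azide `COC(=O)C[N:5]=[N+:3]=[N-:1]`, N5 is the nitrogen that carries the methylene of the methyl ester side chain, and N1 is the unsubstituted end of the chain of three nitrogens. The middle nitrogen N3 bears a formal plus charge, and N1 bears a formal minus charge. In the alkene `CC(=O)O[CH:8]=[CH2:2]`, C8 carries the oxygen of an acetate group, and C2 is an unsubstituted methylene end.

As drawn, from left to right, this step is a 1,3-dipolar cycloaddition of an azide to an alkene.

On the product side stands one molecule, `COC(=O)C[N:5]1[N:3]=[N:1][CH2:2][C@@H:8]1OC(C)=O`, with a ring of five atoms running N5, N3, N1, C2, C8. Two bonds are new: N5-C8 and N1-C2. The azide joins through its two outer nitrogens, and the alkene joins through both of its carbons. As drawn, no pair of atoms comes apart. N5-N3 drops to a single bond, and C8-C2 drops to a single bond. The two formal charges are gone on the product side. The drawing pairs C8, with its acetate group, with the substituted nitrogen N5, and this places the acetate group and the ester side chain on neighbouring ring atoms. C8 is a stereocentre in the product, drawn as one configuration.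

In this class two molecules become one; energies, geometries and harmonic frequencies alike come from B3LYP-D3(BJ)/def2-SVP, gas phase; both reaction energies are differences between the separate, relaxed molecules of the two sides, product side less reactant side; free energies are for ideal gases at 298.15 K, each species at 1 atm. The electronic reaction energy of this step, -35.6 kcal/mol, becomes -16.8 kcal/mol in free energy: the correction amounts to +18.8 kcal/mol. +15.8 kcal/mol is the entropy term by itself: two freely moving molecules have become one, which trades translation and rotation for vibration; the remaining +3.0 kcal/mol of the correction comes from zero-point energy and thermal enthalpy. Whatever the class, over 22,021 computed steps in which two molecules become one, the largest with 28 non-hydrogen atoms, the correction has a median of +18.1 kcal/mol, and four in five lie between +16.1 kcal/mol and +19.7 kcal/mol; so a step of no known class is estimated by its electronic reaction energy plus 18.1 kcal/mol, with 2.0 kcal/mol as the margin. That count is mostly of cycloadditions, though, and a whole class of any kind can lie outside its margin, often at about 15 kcal/mol. Counting this class alone, 636 steps give a median correction of +17.5 kcal/mol, four in five between +16.6 kcal/mol and +18.5 kcal/mol; this step lies over that range. For a further step of the class: add 17.5 kcal/mol to its electronic reaction energy to obtain the one in free energy; margin 1.0 kcal/mol (how far that range reaches from its median); neither margin says how accurate a reaction energy is at this level: each measures the spread of the correction. For this step the count of molecules alone leads to -17.5 kcal/mol, the calculation to -16.8 kcal/mol: a gap of 0.7 kcal/mol, inside the count's margin of 2.0 kcal/mol. With the class's median instead, -35.6 kcal/mol plus 17.5 kcal/mol makes -18.1 kcal/mol, 1.3 kcal/mol away from the computed -16.8 kcal/mol, outside the class's margin of 1.0 kcal/mol; on this step the rule by the count of molecules is the closer of the two.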